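In `O=C1C=C(Br)C(=O)[CH:1]=[CH:8]1.FC(F)(F)[C:2](=[O:9])[O:5][OH:4]>>O=C1C=C(Br)C(=O)[C@@H:1]2[C@H:8]1[O:4]2.FC(F)(F)[C:2]([OH:9])=[O:5]` three bonds have to be made, C8-O4, C1-O4 and H4-O9, and two have to be broken, O4-H4 and O4-O5. The step drawn here, read from left to right, is an epoxidation of an alkene by a peracid (the Prilezhaev reaction).

The alkene partner is `O=C1[CH:8]=[CH:1]C(=O)C(Br)=C1`, a benzoquinone with one bromine on its six-membered ring. The two ring double bonds differ as drawn. The one that reacts is C8-C1: C1 and C8 each carry one hydrogen, and each is bonded to a carbonyl carbon. Going round the ring from C1, the next atom is a carbonyl carbon, and then comes the carbon with the bromine. That carbon's double bond goes to a ring carbon with one hydrogen, and this bond stays as drawn.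

The oxygen comes from `[O:9]=[C:2]([O:5][OH:4])C(F)(F)F`, trifluoroperacetic acid. C2 carries the trifluoromethyl group, the carbonyl oxygen O9 and O5. O5 is bonded to O4, and O4 carries H4. Note to self: O4 is the oxygen that ends up on the ring, and it has to give up both O5 and H4 to do that. H4 goes to O9, on the same peracid. On the alkene side, C8-C1 drops to a single bond. On the acid side, O5-C2 rises to a double bond and C2-O9 drops to a single bond.

New in `O=C1C(Br)=CC(=O)[C@@H:8]2[O:4][C@H:1]12` is a three-membered ring of C1, C8 and O4, fused to the six-membered ring, with C1 and C8 each bearing O4 and one hydrogen. The other product, `[O:5]=[C:2]([OH:9])C(F)(F)F`, is trifluoroacetic acid, with O5 as its carbonyl oxygen and the former H4 on O9.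

Electronic energies in the gas phase, barriers from the separated molecules; both levels on geometries from B3LYP-D3(BJ)/def2-SVP.

31.8 kcal/mol at M06-2X/def2-TZVP, 27.0 kcal/mol at ωB97M-V/def2-TZVP: this step's barrier moves by -4.8 kcal/mol between the two.

The 149 steps of its class computed alike show -3.9 kcal/mol in the median for that change, eight of ten between -4.4 kcal/mol and -3.1 kcal/mol: this step lies under the lower end of that span.

What to allow for on a next step of this class computed alike: 0.8 kcal/mol around the barrier at M06-2X/def2-TZVP with the class's median added, as in eight of ten or more of these steps.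

Held against this step: the sum, 27.9 kcal/mol, lies 0.9 kcal/mol from the barrier at ωB97M-V/def2-TZVP, 27.0 kcal/mol: outside the allowance.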